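Let us look at what is drawn on the board: `C(=C/CCCCC[CH:4]=[CH2:9])/[C@@H](C#CC#C[C@@H]([C@H](C)O)O)O.c1c(ccc(c1)F)[C:1]#[N+:6][O-:2]>>C(#C[C@H](O)[C@H](C)O)C#C[C@H](/C=C\CCCCC[C@@H:4]1[CH2:9][C:1](c2ccc(cc2)F)=[N:6][O:2]1)O`. On the left stand the substrate and the fluorophenyl nitrile oxide. The substrate ends in a terminal alkene, where C4 carries the long chain and C9 is the methylene end. Along that chain we also find three hydroxyl groups, two triple bonds and a cis double bond. In the fluorophenyl nitrile oxide, C1 carries the aryl ring and is bonded to N6, and N6 is bonded to O2. On the right, the product carries a five-membered ring. The new bonds are C9-C1 and C4-O2. In kind, the step is a cycloaddition of a nitrile oxide to a terminal alkene.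

Before we bring in any numbers, let us hear the forecast. The forecaster was given the structures, the bonds that change, the method and what was asked, but no number. The forecaster judged the alkene to be unactivated and the nitrile oxide to be reactive. It reasoned that the nearly linear nitrile oxide would have to bend at N6 and at C1 to reach the ring. It reasoned that this distortion cost would be only partly offset by early orbital interaction and dispersion. The forecaster guessed a barrier from that balance. The forecaster reasoned that the terminal carbon C9 would bond readily to C1. It thought the alkyl substituent on C4 would make the approach of O2 slower. The forecaster expected the C4-O2 contact to be the longer of the two at the saddle point, and it guessed a length for each.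

We turn now to the calculation. A neural network potential named OrbMol v2 supplied both geometries and energies. The potential imitates ωB97M-V/def2-TZVPD. A small network taught on like steps at the potential's target DFT level corrected both geometries and energies. The scale is gas-phase electronic energy, from the separated molecules.

Next to the arrow on the board we write a -57.2 kcal/mol reaction energy, between the separated, relaxed molecules of both sides. How high is the saddle point between the two sides? The calculation gives a 6.8 kcal/mol barrier. The blind forecast of 10.0 kcal/mol for the barrier was 3.2 kcal/mol too high. The barrier rests on one starting conformer.

Now we can take the bonds one at a time. GFN2-xTB provided the Wiberg bond orders and the charges. Let us begin with the bonds of the drawn reactants. The alkene shows a C9-C4 bond order of 1.70 at the transition state, and the nitrile oxide shows a C1-N6 bond order of 2.07 and an N6-O2 bond order of 1.36. For the new bonds we read a C9-C1 bond order of 0.26 and a C4-O2 bond order of 0.16. What about the charge on the two molecules? The substrate has given up electron density at the transition state, and the fluorophenyl nitrile oxide has taken up electron density at the transition state.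

That leaves the distances, and for scale we write the product side on the board, with C9-C1 at 1.50 Å at the product end of the path and C4-O2 at 1.46 Å at the end of the path. Now we come back to the saddle point and its carbon-carbon contact. The computed structure shows C9-C1 measuring 2.18 Å at the saddle. The forecast of 2.25 Å for C9-C1 turned out 0.07 Å too long. The carbon-oxygen contact comes next, with C4-O2 of length 2.34 Å at the transition state. The guess of 2.37 Å for C4-O2 lay 0.03 Å too long. A hydrogen bond that is not drawn joins a hydroxyl hydrogen of the substrate to O2 at the start and at the saddle point.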